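`CC(C)/[CH:3]=[S+:2]/[O-:4].CC/[CH:6]=[CH:9]/C>>CC[C@@H:6]1[C@@H:3](C(C)C)[S:2][O:4][C@H:9]1C`

`CC(C)/[CH:3]=[S+:2]/[O-:4].C/[CH:9]=[CH:6]/C(F)(F)F>>CC(C)[C@H:3]1[S:2][O:4][C@@H:9](C)[C@@H:6]1C(F)(F)F`

The two reactions drawn here belong to one class: read from left to right, each is a 1,3-dipolar cycloaddition of a sulfine (a thiocarbonyl oxide) to an alkene.

The ethyl member and the trifluoromethyl member share one sulfine: C3 carries an isopropyl group and one hydrogen and is joined by a double bond to the formally cationic S2, which bears the formally anionic O4. Each partner is an internal alkene with the double bond C6-C9, and C9 carries a methyl group in both. Two bonds form in each reaction: C3-C6 joins the sulfine carbon to one alkene carbon, and O4-C9 joins the sulfine oxygen to the other. C3-S2 drops to a single bond and C6-C9 drops to a single bond; no bond breaks as drawn, and the formal charges on S2 and O4 are absent from the product. The one group changed stands on C6, an atom of the new bond C3-C6: the ethyl member has an ethyl group there, the trifluoromethyl member a trifluoromethyl group. Each product is a saturated five-membered ring of C3, S2, O4, C9 and C6, with sulfur and oxygen bonded to each other, the isopropyl group on C3, the methyl group on C9 and the varied group on C6; C3, C6 and C9 are drawn as stereocentres.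

Each structure is optimised at B3LYP-D3(BJ)/def2-SVP, and the harmonic frequencies are computed on it at the same level; two barriers that lie 1.0 kcal/mol or less apart count as too close to call; the level B3LYP-D3(BJ)/def2-SVP and the gas phase apply to every barrier here; the zero of both barriers is the separated molecules; 298.15 K and 1 atm, ideal gas, are the conditions of the free energies; from two separated molecules a barrier in free energy also counts the free motion that is lost when the two move as one at the saddle point, which the electronic energy leaves out. For the ethyl member the barrier in electronic energy is 8.1 kcal/mol, for the trifluoromethyl member it is 5.8 kcal/mol; between the two lies a gap of 2.3 kcal/mol, the trifluoromethyl member being the lower. In free energy the barrier is 23.0 kcal/mol for the ethyl member and 20.8 kcal/mol for the trifluoromethyl member: the two lie 2.2 kcal/mol apart, and the trifluoromethyl member has the lower barrier. The ethyl member's barrier moves by +14.9 kcal/mol from electronic energy to free energy, the trifluoromethyl member's by +15.0 kcal/mol; the gap between the two, counted as the trifluoromethyl member's barrier less the ethyl member's, changes from -2.3 kcal/mol to -2.2 kcal/mol, by 0.1 kcal/mol. Among 436 counted pairs that 356 reactions of the class form, the sizes of the moves have these medians: 14.8 kcal/mol for a barrier, 0.4 kcal/mol for a gap; for eight of ten gaps the move is 0.8 kcal/mol or less; 297 of the pairs have a gap that is called in electronic energy: in free energy the order is kept in 245 of these, turned round in none and too close to call in 52; the count takes in this pair too. If a further pair of this class is in question, the gap in electronic energy carries over to free energy as it is, within 0.8 kcal/mol in eight cases of ten; a barrier by itself moves by 14.8 kcal/mol in the median, at least twice as far as a gap (0.4 kcal/mol); how true the harmonic treatment is lies outside these numbers. For this pair the gap's move is 0.1 kcal/mol: within the 0.8 kcal/mol that covers eight cases of ten; the order of the two holds, with the trifluoromethyl member the lower in electronic energy as in free energy.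

How often such an estimate holds was counted on some computed cases of the class; for further cases it may hold less often.

Oxidised sulfur needs a larger basis than def2-SVP. B3LYP-D3(BJ)/def2-SVP puts the electronic barriers too low: on the same geometries ωB97M-V/def2-TZVP gives 18.7 kcal/mol for the ethyl member and 17.6 kcal/mol for the trifluoromethyl member. In free energy, by the same corrections as above, they become 33.6 kcal/mol for the ethyl member and 32.6 kcal/mol for the trifluoromethyl member, so there the two barriers are too close to rank.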